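`[RhH2+:5]<-1<-2(<-[P:4](C)(CC[P:7]1(C)C)C)(<-[OH:1]C)<-[CH:8](=[CH2:3]2)CCc1c(nc(nc1[OH:6])Nc1cc2CCCc2cc1)O`

The drawn structure starts at a benzene ring fused to a five-membered carbon ring. An amine nitrogen links that ring to a pyrimidine ring, and a methylene chain leaves the pyrimidine ring between hydroxyl groups, one of them with oxygen O6, to reach C8. C8 is joined to C3 in a terminal alkene held side-on by Rh5, which also carries H5 and one further hydride.

`[RhH2+:5]<-1<-2(<-[P:4](C)(CC[P:7]1(C)C)C)(<-[OH:1]C)<-[CH:8](=[CH2:3]2)CCc1c(nc(nc1[OH:6])Nc1cc2CCCc2cc1)O>>[RhH+:5]<-1([C@@H:8]([CH3:3])CCc2c(O)nc(nc2[OH:6])Nc2cc3c(cc2)CCC3)(<-[P:7](CC[P:4]1(C)C)(C)C)<-[OH:1]C`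

The change drawn is an insertion of an alkene into one rhodium-hydrogen bond of a cationic dihydride. The ligands on Rh5 at the start include bis(dimethylphosphino)ethane and methanol. H1 is the hydroxyl hydrogen of that methanol. At the start the alkene is already lined up with the bond from Rh5 to H5. The coordinates and energies are those of a neural network potential, OrbMol v2. The system is a singly charged cation, taken without a counterion.

The forecaster was given the drawing, the kind of step and a note on the starting form, and no number. It took the metal for a trivalent cationic centre, electron-rich with its hydrides and a strongly donating chelate, yet charged enough to hold the alkene firmly and polarise it. It saw H5 already in the plane of the alkene and judged that migration needed little reorganisation, as the spherical hydrogen orbital could bond to C3 while still holding the metal. It sent H5 to the unsubstituted terminus C3, making a methyl group and leaving C8 on the metal as a secondary alkyl, at a steric cost that the compact ligands kept mild. It weighed the strong carbon-hydrogen and metal-carbon bonds gained against a formally unsaturated five-coordinate product, perhaps rescued by a weak agostic contact, and settled on moderate exothermicity. It then committed to a low barrier and an early to middling saddle, with the metal-hydrogen bond only a little stretched.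

The end structure has C3 as a methyl group and C8 as a secondary alkyl on Rh5. C3-H5 forms, and Rh5-H5 and Rh5-C3 pass into an agostic contact. The drawing omits it, but at the end H5 and C3 are still held by Rh5, an agostic contact. After the step C3-H5 is 1.19 Å, and no length is given for C3-H5 at the saddle point, where the method is less certain. Rh5-H5 reads 1.62 Å in the transition state, against 1.58 Å before the step and 1.84 Å after the step. The guess for Rh5-H5 in the transition state, 1.67 Å, came out 0.05 Å too long. Rh5-C3 passes from 2.28 Å through 2.24 Å in the transition state to 2.31 Å. The path of H5 also appears in one angle: the angle Rh5-H5-C3 is 71° before the step, about 90° at the saddle and 97° after the step. Rh5-C8 runs from 2.17 Å in the transition state to 2.07 Å after the step, and C8-C3 is 1.37 Å before the step, 1.42 Å at the saddle and 1.49 Å after the step. Around the metal, at the transition state Rh5-P4 stands at 2.32 Å; it is 2.37 Å before the step and 2.23 Å after the step, and Rh5-P7 moves from 2.25 Å through 2.31 Å at the transition state to 2.36 Å. Away from the reacting atoms, the contact H1···O6 is 1.9 Å at all three points.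

OrbMol v2 was fitted to ωB97M-V/def2-TZVPD, and a small network trained at that level on similar steps corrected its electronic energies. Electronic energies hold no zero-point energy, while a hydrogen moves in this step. Gas-phase electronic energy is meant, counted from the first minimum. The computation finds a 3.4 kcal/mol barrier and 5.1 kcal/mol for the reverse step. The path was followed from a single initial conformer. Forms with the ligands rearranged were not computed. The guess for the barrier, 6.0 kcal/mol, ended up 2.6 kcal/mol too high. The second minimum sits 1.7 kcal/mol below the first. On the end minus the start the forecaster named -10.0 kcal/mol, which is 8.3 kcal/mol too low.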